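`c1ccc([C:1]#[N+:3][CH2-:8])cc1.Fc1ccccc1[C:4]#[CH:2]>>Fc1ccccc1[C:4]1=[CH:2][C:1](c2ccccc2)=[N:3][CH2:8]1`

`[CH:1]#[N+:3][CH2-:8].Fc1ccccc1[C:4]#[CH:2]>>Fc1ccccc1[C:4]1=[CH:2][CH:1]=[N:3][CH2:8]1`

One class holds both reactions shown: taken from left to right as drawn, either one is a 1,3-dipolar cycloaddition of a nitrile ylide to an alkyne.

The phenyl member and the hydrogen member share their alkyne, whose terminal atom C2 bears hydrogen and whose C4 bears a benzene ring with fluorine on the ring carbon next to the point of attachment. The left-hand side of each reaction holds this alkyne and a nitrile ylide, a chain in which C1 is triply bonded to N3 and N3 is singly bonded to the methylene carbon C8. N3 carries a formal positive charge and C8 a formal negative charge. The right-hand side of each reaction holds one molecule, a five-membered ring with the atom sequence C1, C2, C4, C8, N3 and no formal charges. Two bonds are new on the right-hand side: C1-C2 and C8-C4. Each joins an end of the ylide to an end of the alkyne. No link between two atoms is gone. C2-C4 is drawn triple on the left-hand side and double on the right-hand side, and the carbon-nitrogen triple bond of the ylide is a double bond in the ring. The one group that differs stands on C1: a phenyl group in the phenyl member, a hydrogen atom in the hydrogen member. C1 is an atom whose bonds change, and the group sits directly on it on both sides: at the end of the ylide on the left-hand side, and on the ring carbon between C2 and N3 on the right-hand side.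

Two reaction energies within 1.0 kcal/mol of each other are too close to call; otherwise the more negative one is named as the lower; structures are not part of the comparison: reactants and products are the gas-phase ones in both media; the reaction energies compared are electronic ones, from the single level B3LYP-D3(BJ)/def2-SVP; either member's reaction energy is a difference between the separate, relaxed molecules of the two sides: right-hand side less left-hand side. In the gas phase the reaction energy of the phenyl member is -95.8 kcal/mol and that of the hydrogen member -94.7 kcal/mol, so that the phenyl member lies 1.1 kcal/mol lower. The phenyl member has a reaction energy of -95.3 kcal/mol in a conductor-like polarizable continuum model of toluene, the hydrogen member one of -94.0 kcal/mol: a difference of 1.3 kcal/mol, and the phenyl member lies lower. On paper, the hydrogen member's reaction forwards and the phenyl member's backwards add up to an exchange, whose energy is the hydrogen member's reaction energy less the phenyl member's. From the gas phase to the conductor-like model of toluene, +0.5 kcal/mol is the shift of the phenyl member's reaction energy and +0.7 kcal/mol that of the hydrogen member's; the difference was +1.1 kcal/mol and becomes +1.3 kcal/mol: a change of 0.2 kcal/mol. For 175 pairs from 187 reactions of the class, by size, reaction energies shift by 0.6 kcal/mol in the median and differences change by 0.2 kcal/mol; eight in ten differences change by no more than 0.3 kcal/mol; for the 99 pairs that can be ranked in the gas phase, the ranking in the conductor-like model of toluene is the same in 93, reversed in none and too close to call in 6; this pair was itself counted. In the case of one more pair from this class, carry the difference in the gas phase over unchanged; eight times out of ten the difference in the conductor-like model of toluene lies within 0.3 kcal/mol of that; the lower member stays the lower in 93 of 99 pairs that can be ranked; the 0.2 kcal/mol of a difference compares with 0.6 kcal/mol for a reaction energy on its own: at least double; the 0.3 kcal/mol reflects how the differences scatter, not how accurate the continuum model is. The rule, applied to this pair, misses by 0.2 kcal/mol, within the 0.3 kcal/mol allowed; the phenyl member stays the lower member, in the gas phase and in the conductor-like model of toluene.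

How often such an estimate holds was counted on some computed cases of the class; for further cases it may hold less often.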